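The question is how high the barrier of the step below stands, how long its two forming bonds are at the transition state, and how far the transition state has come between reactant and product.

What the forecaster could see was the structures and the bonds that change; what it could not see was any number of the calculation. Drawn with its labels, the step is `F/[CH:8]=[CH:5]/[CH:7]=[CH:2]/COC[CH:9]=[CH2:1]>>F[C@@H:8]1[CH2:1][C@@H:9]2COC[C@@H:2]2[CH:7]=[CH:5]1`. As drawn, from left to right, this step is an intramolecular Diels-Alder reaction.

The structures can be read as follows. The open chain of the reactant carries fluorine on C8. From there the chain runs through C5 and C7 to C2, with double bonds at C8-C5 and C7-C2. A methylene, an ether oxygen and a second methylene link C2 to C9, and C9-C1 is a terminal double bond. Two bonds form, C2-C9 and C8-C1. C7-C5 rises to a double bond, while C2-C7, C5-C8 and C9-C1 each drop to a single bond. The drawn product holds a six-membered ring fused to a five-membered ring that contains the oxygen.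

The forecast starts with the barrier. The forecaster reasoned that nothing would activate the alkene C9-C1. It expected a barrier without any electronic help from that partner. The forecaster thought that having both partners in one molecule would lower the barrier somewhat. It argued that folding the extended chain would raise the barrier again. It also argued that bringing the diene into the s-cis arrangement would add to that cost. The forecaster judged that closing the five-membered ring in a boat-like transition state would add a further cost.

For the lengths, the forecaster reasoned that the tether would pull C2 and C9 close together in a reactive arrangement. It expected C2-C9 to be the shorter of the two forming bonds at the saddle point. The forecaster argued that fluorine on C8 would slightly slow the growth of C8-C1 and would keep that distance long. For the overall position, the forecaster expected a central transition state in bonding terms.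

Now for the answer from the calculation. The path runs in one stage. The saddle point has a cis ring fusion and a single imaginary frequency of 488i cm-1.

The tethered bond comes first in this account, and the optimised structure has C2-C9 measuring 2.30 Å at the transition state. The forecast of 2.22 Å for C2-C9 proved 0.08 Å too short, which counts as a hit. The bond at the fluorine-bearing carbon appears in the same structure, with C8-C1 measuring 2.20 Å. The forecast of 2.40 Å for C8-C1 proved 0.20 Å too long. Side by side, C2-C9 at the transition state, 2.30 Å, is longer than C8-C1, 2.20 Å. The forecast that C2-C9 would be the shorter forming bond does not hold. The path ends with C2-C9 measuring 1.55 Å at the product end of the path and C8-C1 measuring 1.52 Å. For the motion across the saddle point, C2-C9 makes up 43% of the stretching of the two forming bonds in the imaginary mode, and C8-C1 makes up 57% of the stretching of the two forming bonds in the imaginary mode.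

The next matter is how far the bonding has moved. Here, by bond order is meant the Wiberg bond order in the IAO basis, by charge the IAO charge, at B3LYP-D3(BJ)/def2-SVP. The two new bonds carry a bond order of 0.31 for C2-C9 at the transition state and a bond order of 0.36 for C8-C1. Along the chain of the four diene carbons, the calculation has a bond order of 1.38 for C7-C5, a bond order of 1.50 for C2-C7 and a bond order of 1.44 for C5-C8. The terminal alkene bond shows a bond order of 1.54 for C9-C1. Measured as progress, C2-C9 has covered 31% of the way to its product bond order, and C8-C1 has covered 36% of the way to its product bond order. On average the two forming bonds stand at 34% of their change in bond order. The blind forecast that the transition state would be central does not hold: this is an early transition state.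

The energies remain to be answered. For these, the setting, unless another is named: free energy (harmonic, 1 atm), ωB97M-V/def2-TZVP//B3LYP-D3(BJ)/def2-SVP, the gas phase, with a barrier measured from the reactant at its lowest located minimum. Across the whole step the calculation gives a reaction energy of -33.2 kcal/mol at ωB97M-V/def2-TZVP//B3LYP-D3(BJ)/def2-SVP in the gas phase, in free energy (harmonic, 1 atm), between the reactant and the product, each at its lowest located minimum. The continuum treatment of the medium comes next: at B3LYP-D3(BJ)/def2-SVP, in electronic energy, the SMD (solvation model based on density) continuum model of acetonitrile in place of the gas phase moves the barrier, counted from the reactant at its lowest located minimum, by 0.4 kcal/mol: the two values count as about the same. The toluene model reads alongside it: at B3LYP-D3(BJ)/def2-SVP, in electronic energy, the SMD (solvation model based on density) continuum model of toluene in place of the gas phase moves the barrier, counted from the reactant at its lowest located minimum, by 0.3 kcal/mol: the two values count as about the same. Then the height itself: level after level on the same structures (the saddle point and the minima on both sides, from B3LYP-D3(BJ)/def2-SVP), the barrier in free energy (harmonic, 1 atm) above the reactant at its lowest located minimum in the gas phase reads 24.5 kcal/mol at B3LYP-D3(BJ)/def2-SVP, 26.6 kcal/mol at B3LYP-D3(BJ)/def2-TZVP, 28.5 kcal/mol at M06-2X/def2-TZVP, 29.2 kcal/mol at ωB97X-D/6-311+G(d,p) and 28.9 kcal/mol at ωB97M-V/def2-TZVP. The blind forecast of 28.5 kcal/mol for the barrier in free energy (harmonic, 1 atm) above the reactant at its lowest located minimum at ωB97M-V/def2-TZVP//B3LYP-D3(BJ)/def2-SVP in the gas phase proved 0.4 kcal/mol too low, which counts as a hit.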